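Reading `C/[N:8]=[C:6](\c1ccc(C2OCCO2)cc1)[N:4]=[N+:3]=[N-:1]>>C[n:8]1[c:6](-c2ccc(C3OCCO3)cc2)[n:4][n:3][n:1]1` from the left, a methyl group sits on N8, a benzene ring sits on C6, and C6 also carries the azide chain through N4. As drawn, from left to right, this step is an azide-tetrazole ring closure.

On the left, N8 is double-bonded to C6, and the methyl group is the one other partner of N8. C6 has three partners: N8, the benzene ring and N4. The azide is drawn as three nitrogens in a row, N4, N3 and N1, joined by double bonds, with a formal positive charge on the middle atom N3 and a formal negative charge on the end atom N1. Opposite the point where the chain is attached, in the para position of the benzene ring, stands a dioxolane. This is a saturated five-membered ring of three carbons and two oxygens, joined to the benzene ring through the carbon that lies between the two oxygens.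

The product on the right is a tetrazole, a five-membered ring of one carbon and four nitrogens, drawn with no formal charges. The new bond is N8-N1, which joins the end of the azide chain to the nitrogen that bears the methyl group. The drawing shows no bond that breaks. Written with localised single and double bonds, the product ring shows that N8-C6 and N4-N3 each drop to a single bond and C6-N4 rises to a double bond.

Reaction energies are differences between the reactant and the product, each at its lowest located minimum; the geometries come from B3LYP-D3(BJ)/def2-SVP and stay the same at both levels; the comparison is of electronic energies in the gas phase. The reaction energy of this step is -18.2 kcal/mol at B3LYP-D3(BJ)/def2-SVP, -23.5 kcal/mol at ωB97M-V/def2-TZVP; that is a shift of -5.3 kcal/mol. Over 401 counted steps of this class, shifts run from -6.2 kcal/mol to -5.1 kcal/mol in eight cases of ten, with a median of -5.7 kcal/mol; this step, one of those counted, lies inside that span. With a further step of this class in hand, its reaction energy at B3LYP-D3(BJ)/def2-SVP less 5.7 kcal/mol stands for the one at ωB97M-V/def2-TZVP, with a margin of 0.6 kcal/mol, that span's farthest reach from its median; the margin tells how well the one level can stand in for the other in this class, not how accurate either is. Applied to this step, the rule turns -18.2 kcal/mol into -23.9 kcal/mol (less 5.7 kcal/mol), where ωB97M-V/def2-TZVP gives -23.5 kcal/mol, 0.4 kcal/mol away, inside the margin.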